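`CC[c:6]1o[cH:1][cH:5][cH:8]1.C/[CH:2]=[CH:4]/C=O`

Student: When somebody quotes "the barrier" for this cycloaddition, which number is meant?

Tutor: Look at the ring of six reacting atoms, C6, C8, C5, C1, C4 and C2, which closes at an endo transition state with the aldehyde group s-cis to the C2-C4 double bond. Four of these atoms come from the furan `CC[c:6]1[cH:8][cH:5][cH:1]o1`, where C6 carries the ethyl group and C1 stands on the other side of the ring oxygen. The remaining two, C2 and C4, are the alkene carbons of `C/[CH:2]=[CH:4]/C=O`; C2 bears the methyl group and C4 the aldehyde group. The whole step is `CC[c:6]1o[cH:1][cH:5][cH:8]1.C/[CH:2]=[CH:4]/C=O>>CC[C@@:6]12O[C@@H:1]([CH:5]=[CH:8]1)[C@@H:4](C=O)[C@@H:2]2C`. Two bonds form: C6-C2 is a new bond, and C1-C4 is a new bond as well. Inside the furan, C6-C8 drops to a single bond and C5-C1 drops to a single bond, while C8-C5 rises to a double bond. In the alkene, C2-C4 drops to a single bond. The product `CC[C@:6]12[CH:8]=[CH:5][C@H:1](O1)[C@@H:4](C=O)[C@@H:2]2C` holds the oxygen as a bridge between C6 and C1.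

That is one saddle point. How high does it lie, and does the answer depend on the level at which the energy is evaluated? A height means something only once its convention is fixed, and here what follows is electronic energy at ωB97M-V/def2-TZVP on geometries from B3LYP-D3(BJ)/def2-SVP in the gas phase wherever nothing else is named, with each barrier counted from the separated molecules. On that convention the calculation gives a barrier of 21.4 kcal/mol in electronic energy above the separated molecules at ωB97M-V/def2-TZVP//B3LYP-D3(BJ)/def2-SVP in the gas phase.

Now keep every geometry as it is and change only the level. Side by side, with the saddle point and the minima on both sides kept as optimised at B3LYP-D3(BJ)/def2-SVP, the barrier in electronic energy above the separated molecules in the gas phase comes to 17.6 kcal/mol at B3LYP-D3(BJ)/def2-SVP, 19.1 kcal/mol at M06-2X/6-311+G(d,p), 23.7 kcal/mol at ωB97X-D/def2-TZVP and 21.4 kcal/mol at ωB97M-V/def2-TZVP. Each of these is a correct answer to your question for the same structure. Two of them can also be read as shifts against the level that supplied the geometries. For one functional, set against B3LYP-D3(BJ)/def2-SVP, M06-2X/6-311+G(d,p)//B3LYP-D3(BJ)/def2-SVP raises the barrier, counted from the separated molecules, by 1.5 kcal/mol, both in electronic energy in the gas phase. For the other, set against B3LYP-D3(BJ)/def2-SVP, ωB97X-D/def2-TZVP//B3LYP-D3(BJ)/def2-SVP raises the barrier, counted from the separated molecules, by 6.1 kcal/mol, both in electronic energy in the gas phase.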